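`C[C:9](C)(C)[C:3](N)(N)[NH:8][CH3:2]`

Start with what sits around the reacting atoms. C3 is a quaternary carbon: it carries two amino groups, the nitrogen N8 and a tert-butyl group, joined through C9. N8 bears one hydrogen and a methyl group, whose carbon is C2, and H2 is one of the three hydrogens on that methyl group. Read in order, C9 is bonded to C3, C3 to N8, N8 to C2 and C2 to H2, which puts the atom that must receive H2 at the far end of that chain.

The reaction as drawn is `C[C:9](C)(C)[C:3](N)(N)[NH:8][CH3:2]>>N[C-:3](N)[NH+:8]=[CH2:2].C[CH:9](C)C`. Two bonds break, C3-C9 and C2-H2, and one bond forms, C9-H2. The tert-butyl group leaves C3, picks up H2 and goes off as `C[CH:9](C)C`. What stays behind is `[CH2:2]=[NH+:8][C-:3](N)N`, drawn with a plus charge on N8, a minus charge on C3 and a double bond between N8 and C2. The three methyl groups on C9 and the two amino groups on C3 carry through as drawn. The left side of the arrow has no formal charges at all.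

From these structures alone, the forecaster reasoned that nothing in this substrate would make the step cheap. The forecaster argued that the two amino groups on C3 would repel negative charge and would not spread it. The forecaster judged C9 a poor acceptor of hydrogen and thought the methyl group on N8 a plain source of it. The forecaster set its figure for the barrier on those grounds. The forecaster reasoned that the load of groups on C3 should leave C3-C9 long in the reactant. The path was expected to open with stretching of C3-C9, and H2 was expected to start moving toward C9 only once that bond was well extended. The forecaster concluded that two events in sequence should give a path in two stages. The forecaster argued that products so much higher in energy than the reactant should draw the transition state toward them, so that it should come late.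

Now follow the atoms along the path. Unless something else is named, an energy here is an electronic energy at B3LYP-D3(BJ)/def2-SVP in the gas phase, and a barrier is counted from the minimum at the reactant end of the path. The bond orders are of Wiberg's kind, in the IAO basis. The pair to watch is C9 and H2, along with what holds each of them to its old partner. 25% into the stretch of the path in which the bonds change, the electronic energy at B3LYP-D3(BJ)/def2-SVP in the gas phase stands at 44.1 kcal/mol above the minimum at the reactant end of the path; C9-H2 is 2.44 Å long (bond order 0.01), C3-C9 is 2.26 Å long (0.59), C2-H2 is 1.10 Å long (0.93).

Where does the transition state lie, and what do the three bonds look like there? The transition state lies at 83% of the stretch of the path in which the bonds change. 83% into the stretch of the path in which the bonds change, the electronic energy at B3LYP-D3(BJ)/def2-SVP in the gas phase stands at 65.8 kcal/mol above the minimum at the reactant end of the path; C9-H2 is 1.54 Å long (bond order 0.37), C3-C9 is 2.96 Å long (0.15), C2-H2 is 1.32 Å long (0.57). At 83% of that stretch the path is not yet at its end: the energy there lies 26.1 kcal/mol above the minimum at the product end of the path. The step has a 39.7 kcal/mol reaction energy in electronic energy between the minima at the two ends of the path at B3LYP-D3(BJ)/def2-SVP in the gas phase.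

Which of the two breaking bonds is further along at the transition state? At the transition state, C2-H2 is less advanced than C3-C9.

How high is the top of the climb? The calculation gives a barrier of 65.8 kcal/mol in electronic energy above the minimum at the reactant end of the path at B3LYP-D3(BJ)/def2-SVP in the gas phase. Beside it stands a barrier of 77.3 kcal/mol in electronic energy above the minimum at the reactant end of the path at ωB97M-V/def2-TZVP//B3LYP-D3(BJ)/def2-SVP in the gas phase. The blind forecast of 72.0 kcal/mol for the barrier in electronic energy above the minimum at the reactant end of the path at B3LYP-D3(BJ)/def2-SVP in the gas phase lies 6.2 kcal/mol over the calculated value. As for its position, the blind forecast that the transition state would be late does not hold: judged by how far the bond changes have come, the transition state is central.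

The sequence of the changes comes next. Along the path C3-C9 changes before C9-H2, and along the path C2-H2 and C9-H2 change together. In terms of progress, C3-C9 reaches half of its change at 43% of the stretch of the path in which the bonds change, and C2-H2 reaches half of its change at 84% of that stretch. The blind forecast that C3-C9 would change before C2-H2 along the path holds: along the path C2-H2 lags behind C3-C9.

That leaves the overall shape of the climb. The forecast that the path would run in two stages does not hold: the path has a single stage. This step's reaction energy is better taken from ωB97M-V/def2-TZVP, which on the same geometries gives +47.5 kcal/mol.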